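`C[Si](C)(C)C[C@@H:1]1[CH:8]=[CH:4][C:3]1=O>>C[Si](C)(C)C/[CH:1]=[CH:8]\[CH:4]=[C:3]=O`

`C[Si](C)(C)O[C@@H:1]1[CH:8]=[CH:4][C:3]1=O>>C[Si](C)(C)O/[CH:1]=[CH:8]\[CH:4]=[C:3]=O`

The pair shown is made of two reactions of a single class: from left to right as drawn, an electrocyclic ring opening of a cyclobutenone to a vinylketene each time.

What stays the same in the (trimethylsilyl)methyl member and the trimethylsiloxy member is the skeleton that reacts. The left-hand side of each is a single four-membered ring of C1, C8, C4 and C3, with a double bond between C8 and C4 and a carbonyl oxygen on C3. The right-hand side of each is a single open chain of the same four carbons. The bond changes are common to both members. C3-C1 breaks, and the ring is gone. C1-C8 rises to a double bond. C4-C8 drops to a single bond. C3-C4 rises to a double bond, so C3 carries two double bonds, one to C4 and one to oxygen.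

The one group that is changed stands on C1. In the (trimethylsilyl)methyl member, a methylene carbon joins the trimethylsilyl group to C1; in the trimethylsiloxy member, an oxygen atom does. On the left-hand side, the group sits directly on an atom of the bond that breaks. On the right-hand side, it sits on the same atom, C1, a double-bonded carbon at the chain end opposite C3.

The same structures, optimised at B3LYP-D3(BJ)/def2-SVP, are used for both kinds of energy, and the harmonic frequencies come from that level; two reaction energies within 1.0 kcal/mol of each other are too close to call; otherwise the more negative one is named as the lower; only the kind of energy changes; level and medium stay B3LYP-D3(BJ)/def2-SVP and the gas phase; both reaction energies are defined alike: the difference between the reactant and the product, each at its lowest located minimum, with the left-hand side subtracted; in the free energies the temperature is 298.15 K and each molecule is an ideal gas at 1 atm.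

In electronic energy the reaction energy of the (trimethylsilyl)methyl member is -7.0 kcal/mol and that of the trimethylsiloxy member -10.7 kcal/mol; the two differ by 3.7 kcal/mol, with the trimethylsiloxy member the lower.

The (trimethylsilyl)methyl member's reaction energy in free energy amounts to -8.6 kcal/mol, the trimethylsiloxy member's to -12.7 kcal/mol; the trimethylsiloxy member's reaction energy is the lower of the two, by 4.1 kcal/mol.

Subtracting the (trimethylsilyl)methyl member's reaction energy from the trimethylsiloxy member's gives the energy of a formal exchange: the trimethylsiloxy member's reaction forwards, the (trimethylsilyl)methyl member's backwards.

From electronic energy to free energy, -1.6 kcal/mol is the shift of the (trimethylsilyl)methyl member's reaction energy and -2.0 kcal/mol that of the trimethylsiloxy member's; with its sign, the difference is -3.7 kcal/mol before and -4.1 kcal/mol after the change, 0.4 kcal/mol apart.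

In this class, where 275 pairs of 256 reactions are counted, signs aside, the median is 2.0 kcal/mol for a reaction energy's shift and 0.5 kcal/mol for a difference's change, and 1.0 kcal/mol bounds the change in eight pairs out of ten; 198 pairs can be ranked in electronic energy, and in free energy the ranking is unchanged in 188, reversed in none and lost, as too close, in 10; this pair is part of that count.

On a further pair from this class, carry the difference in electronic energy over unchanged; eight times out of ten the difference in free energy lies within 1.0 kcal/mol of that; of the 198 ranked pairs the ranking survives in 188; for a single reaction energy the median shift is 2.0 kcal/mol, two times the difference's 0.5 kcal/mol or more; what is measured is the change of the kind of energy, not the error of the harmonic treatment.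

Carried over unchanged, this pair's difference would be off by 0.4 kcal/mol, within the 1.0 kcal/mol allowed; in electronic energy as in free energy, the lower reaction energy belongs to the trimethylsiloxy member.

How often such an estimate holds was counted on some computed cases of the class; for further cases it may hold less often.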